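`Clc1ccc([N:3]=[N+:1]=[N-:6])cc1.CC(=O)[C:2](C)=[CH2:5]`

Take your pencil and trace the ring of five reacting atoms, N3, N1, N6, C5 and C2, in the reaction as drawn: `Clc1ccc([N:3]=[N+:1]=[N-:6])cc1.CC(=O)[C:2](C)=[CH2:5]>>CC(=O)[C@:2]1(C)[N:3](c2ccc(Cl)cc2)[N:1]=[N:6][CH2:5]1`. What do you have on the left? One partner is a chain of three nitrogens, N3, N1 and N6, and N3 carries a benzene ring with a chlorine opposite it. The other partner has a carbon-carbon double bond, C2-C5. C5 is a methylene end, and C2 carries a methyl group and an acetyl group.

Now compare the two sides of the arrow. N3-C2 forms. N6-C5 forms. Those two new bonds close the ring. C2-C5 drops to a single bond, and N3-N1 drops to a single bond as well. C2 now has four different groups on it: the acetyl group, the methyl group, N3 and C5.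

The step drawn here, read from left to right, is a 1,3-dipolar cycloaddition of an azide to an alkene.

The transition state has the shape called s-trans: the oxygen of the non-reacting carbonyl group lies on the side of its bond to C2 away from the double bond C2-C5.

So what is open? How high is the saddle point? How far does that height move when you keep the structures and change the method? And where does the step end?

Let us settle the terms before any number. What follows is electronic energy at ωB97M-V/def2-TZVP on geometries from B3LYP-D3(BJ)/def2-SVP in the gas phase, with each barrier counted from the separated molecules, wherever nothing else is named. For this saddle point you get a 16.3 kcal/mol barrier above the separated molecules, in electronic energy at ωB97M-V/def2-TZVP//B3LYP-D3(BJ)/def2-SVP in the gas phase.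

Is that the barrier, then? It is one value of several, so put them side by side. With level after level on the same structures (the saddle point and the minima on both sides, from B3LYP-D3(BJ)/def2-SVP), the barrier in electronic energy above the separated molecules in the gas phase reads 9.5 kcal/mol at B3LYP-D3(BJ)/def2-SVP, 7.7 kcal/mol at B3LYP-D3(BJ)/6-31G(d), 15.1 kcal/mol at M06-2X/6-311+G(d,p), 9.3 kcal/mol at PBE0-D3(BJ)/def2-SVP and 16.3 kcal/mol at ωB97M-V/def2-TZVP.

Now measure each one against the level that produced the geometries. Take the change of basis on the same functional: from B3LYP-D3(BJ)/def2-SVP to B3LYP-D3(BJ)/6-31G(d)//B3LYP-D3(BJ)/def2-SVP the barrier, counted from the separated molecules, falls by 1.8 kcal/mol; both barriers are in electronic energy in the gas phase. Turn next to the second functional on the list: from B3LYP-D3(BJ)/def2-SVP to M06-2X/6-311+G(d,p)//B3LYP-D3(BJ)/def2-SVP the barrier, counted from the separated molecules, rises by 5.6 kcal/mol; both barriers are in electronic energy in the gas phase. What about the remaining one? Here, from B3LYP-D3(BJ)/def2-SVP to PBE0-D3(BJ)/def2-SVP//B3LYP-D3(BJ)/def2-SVP the barrier, counted from the separated molecules, moves by 0.2 kcal/mol: the two values count as about the same; both barriers are in electronic energy in the gas phase.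

Where does the step lead? The step shows a reaction energy that comes to -17.8 kcal/mol between the minima at the two ends of the path, in electronic energy at B3LYP-D3(BJ)/def2-SVP in the gas phase. The calculation gives a reaction energy that comes to -22.6 kcal/mol between the minima at the two ends of the path, in electronic energy at ωB97M-V/def2-TZVP//B3LYP-D3(BJ)/def2-SVP in the gas phase.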